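A carbonyl group and an alkyne stand one methylene apart in the step drawn as `[H]/N=C/[C:6](=[O:9])[CH2:2][C:4]#C>>[H]/N=C/[C:6]([O:9][C:4]#C)=[CH2:2]`. What is called its class here: steps of two public data sets, computed anew, whose bonds form, break and change in order between the same elements and in the same pattern as this one's.

What does the reactant hold at its reacting atoms? The molecule is a ketone, and C6 is its carbonyl carbon, double-bonded to O9. Besides O9, C6 carries two carbon neighbours: the carbon of an imine group, whose nitrogen bears one hydrogen, and the methylene carbon C2. C2 bears two hydrogens and joins C6 to C4. C4 is the inner carbon of a terminal alkyne: it is triple-bonded to a carbon that bears one hydrogen.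

Which bonds change, and between which atoms? The alkynyl group leaves C2 and arrives on O9: the C2-C4 bond breaks and the O9-C4 bond forms. C2 and O9 both stand one bond from C6 in the reactant, so the group that moves travels between two neighbours of C6. C6-C2 rises to a double bond, and C6-O9 drops to a single bond. No hydrogen changes its place, and the imine group and the triple bond stay as drawn. Neither structure carries a formal charge, and the two are isomers.

What shape do the reacting atoms take on the way? At the saddle point C6, C2, C4 and O9 form a ring of four atoms.

What is new in the product? It is an ether: O9 now links C6 to C4, and C2 stands as a methylene end, double-bonded to C6.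

Counted from the minimum at the reactant end of the path: electronic energies, gas phase, geometries from B3LYP-D3(BJ)/def2-SVP throughout. +0.4 kcal/mol: by so much this step's barrier moves from B3LYP/def2-SVP, 97.4 kcal/mol, to B3LYP-D3(BJ)/def2-SVP, 97.8 kcal/mol. Its class, 241 steps computed alike, has a median of +0.3 kcal/mol for that change, with eight of ten from -0.4 kcal/mol to +0.7 kcal/mol: this step lies inside that span. A small median move, +0.3 kcal/mol: what counts on a next step of this class computed alike is the allowance, 0.7 kcal/mol around the barrier at B3LYP/def2-SVP with the median added: it held in eight of ten or more of these steps. On this step itself 97.4 kcal/mol with the median added gives 97.7 kcal/mol, 0.1 kcal/mol from the 97.8 kcal/mol at B3LYP-D3(BJ)/def2-SVP: within that allowance; taken as it is, the barrier at B3LYP/def2-SVP misses that at B3LYP-D3(BJ)/def2-SVP by 0.4 kcal/mol; this step is itself among the 241 steps counted.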